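Which bonds have to be made and which broken in `C[C:9](C)=[N+:2]=[N-:5].CS(=O)(=O)[C:1](C)=[CH2:7]>>CS(=O)(=O)[C@:1]1(C)[N:5]=[N:2][C:9](C)(C)[CH2:7]1`?

Two bonds have to be made, C9-C7 and N5-C1.

The step drawn here, read from left to right, is a 1,3-dipolar cycloaddition of a diazo compound to an alkene.

Start with the left side. The diazo compound is a chain of three atoms, C9, N2 and N5, with a double bond from C9 to N2 and a double bond from N2 to N5. N2 carries the formal positive charge, N5 the formal negative one, and C9 bears two methyl groups. The alkene has its double bond between C1 and C7. C7 is a methylene end, and C1 bears a methyl group and a methylsulfonyl group, attached through sulfur. On the right stands one molecule, a five-membered ring of C1, N5, N2, C9 and C7. C9-C7 forms between the dimethyl carbon of the diazo compound and the methylene end of the alkene, and N5-C1 closes the ring at the terminal nitrogen. C9-N2 drops to a single bond, and C7-C1 drops to a single bond; none of these atoms leaves its partner. In the ring, a double bond joins N2 and N5, and both are free of formal charge. C1 holds four different groups, the methyl, the methylsulfonyl, N5 and C7, and is drawn as one configuration.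

One set of geometries, optimised at B3LYP-D3(BJ)/def2-SVP, serves both levels; reaction energies are differences between the separate, relaxed molecules of the two sides; the comparison is of electronic energies in the gas phase. This step's reaction energy reads -32.3 kcal/mol at B3LYP/def2-SVP and -42.0 kcal/mol at B3LYP-D3(BJ)/def2-SVP: a shift of -9.7 kcal/mol. Within the class, over 719 counted steps, the median shift is -7.8 kcal/mol, with eight of ten between -9.7 kcal/mol and -6.3 kcal/mol; this step, one of those counted, lies at the lower end of that span. With a further step of this class in hand, its reaction energy at B3LYP/def2-SVP less 7.8 kcal/mol stands for the one at B3LYP-D3(BJ)/def2-SVP, allowing 1.9 kcal/mol, as far as that span reaches from the median; that margin is on the change of level alone. This step by the rule: -32.3 kcal/mol less 7.8 kcal/mol comes to -40.1 kcal/mol; at B3LYP-D3(BJ)/def2-SVP the calculation gives -42.0 kcal/mol, 1.9 kcal/mol away, inside the margin.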